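Start with what flanks the turning bond in each scaffold: a fluorinated phenyl ring on one side, and on the other a fused pair of nitrogen rings with a bridgehead nitrogen bonded to the axis carbon. The first is compound P, `[c:8]1([F:6])ccc[c:3]([c:2]1-[c:4]1[n:7]nc2cc(c[cH:5][n:9]12)-c1cc(C(NC2CC2)=O)ccc1C)[F:1]`, and the second is compound Q, `c1cc(F)[c:12]([c:15](-[c:11]2[n:17]ncc3[n:14]2[n:16]c(OCc2ncnn2C)c3-c2c(cccc2)F)[c:13]1F)[F:10]`. Each shows a turn around the bond between two aromatic rings, through the flat form. Both axes join a ring carbon lying between ring nitrogens to a phenyl carbon lying between fluorinated carbons. Behind both energies and geometries stands OrbMol v2 (a neural network potential). What differs is the ring holding the axis carbon: C4 sits in a triazole fused to a pyridine, while C11 sits in a triazine fused to a pyrazole. The neighbour of the bridgehead differs too, with N9 bonded to a ring carbon carrying H5, and N14 bonded to N16, a bare ring nitrogen. Compound Q has an extra fluorine on the phenyl ring, on the carbon bonded to C12. Further out, compound P carries a methylphenyl ring with a cyclopropyl amide on its pyridine, and compound Q carries a fluorophenyl ring and a triazolylmethyl ether on its pyrazole.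

Take compound P first. Put a finger on C4-C2 and spin the phenyl ring about it like a paddle, watching each edge sweep past the fused rings. Next to the axis of compound P, N9 belongs to a fused ring, N7 is bare, C8 bears a fluorine and C3 bears a fluorine. In the flat form of compound P N9 lines up with C3, and N7 with C8. The twist of one ring against the other of compound P moves from about 55° through 0° at the transition state to about 55°. The dihedral angle N9-C4-C2-C8 of compound P is 180° at the transition state. Now follow each edge in turn. On the edge where N9 of compound P faces C3, the closest contact at the saddle point is H5···F1 at 1.89 Å. Where N7 of compound P passes C8, N7···F6 closes to 2.53 Å at the saddle. Then check the atoms at the axis itself. The angle N7-C4-C2 of compound P is 126° before the turn, 120° at the saddle and 126° after the turn. C4-C2 of compound P goes from 1.47 Å before the turn to 1.48 Å in the transition state and to 1.47 Å after the turn. Now for the energies. The measure is gas-phase electronic energy, from the starting minimum. The calculation returns a barrier of 9.6 kcal/mol for compound P. Each barrier comes from one starting conformer only. Compare the two ends of the turn as well. The end minus the start of compound P is 0.3 kcal/mol, too little to call one the lower. The potential aims to copy ωB97M-V with def2-TZVPD.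

Do the same with C11-C15 on compound Q, spinning the phenyl ring past the triazine edge. Next to the axis of compound Q, N14 belongs to a fused ring, N17 is bare, C13 bears a fluorine and C12 bears a fluorine. In the flat form of compound Q N14 lines up with C12, and N17 with C13. At the saddle point the angle between the two ring planes of compound Q comes to 0°; it is about 65° before the turn and about 65° after the turn. Look here for N16, the atom that takes the place of the carbon carrying H5. Where N14 of compound Q passes C12, the nearest approach is N16···F10 at 2.46 Å. The passage here costs a barrier of 16.9 kcal/mol for compound Q. End minus start of compound Q comes to 0.2 kcal/mol, and the two count as level. A single way over the top was computed in each molecule, and others may exist. Now set the two scaffolds side by side. Compound P passes over a barrier 7.3 kcal/mol lower than that of compound Q. Keep the drawings in mind when you read that gap: triazole against triazine, H5 against N16 beside the bridgehead, and the extra fluorine on compound Q. These are different molecules, so a gap in barrier need not come from the axis alone.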